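Look with me at the ring in `COC(OC)[C@@H:3]1[C:8](=O)[C:6](C)=[C:2]1C`, and go round it atom by atom. C3 carries one hydrogen and a carbon bearing two methoxy groups. Next to it stands C8, the carbonyl carbon. C6 and C2 each carry a methyl group, and the ring's double bond joins them. C2 closes the ring back to C3. The ring as drawn has four atoms.

Now put the other end of the step beside it: `COC(OC)/[CH:3]=[C:2](\C)[C:6](C)=[C:8]=O`. What has changed? The ring is gone, and you can find the reason by comparing the two drawings. C8-C3 breaks. C2-C3 rises to a double bond. C8-C6 rises to a double bond as well, which gives the ketene unit. C6-C2 drops to a single bond. As drawn, from left to right, this step is an electrocyclic ring opening of a cyclobutenone to a vinylketene.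

That leaves you with some open questions. How stretched is the breaking bond at the saddle point? How far have the neighbouring bonds come? What happens to the charges at its two ends? And what does the whole change cost?

Start with the distance. The optimised structures have C8-C3 measuring 1.57 Å at the reactant end of the path and C8-C3 measuring 2.14 Å at the transition state.

Now for the bond orders and charges. The charges are IAO charges and the bond orders are of Wiberg's kind, in the IAO basis, at B3LYP-D3(BJ)/def2-SVP. How far has the breaking bond travelled? C8-C3 has made 59% of its change in bond order at the transition state, and the saddle point carries a bond order of 0.40 for C8-C3. What about the bonds around it? Here you find a bond order of 1.33 for C8-C6, a bond order of 1.32 for C2-C3 and a bond order of 1.35 for C6-C2.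

Next, the two ends of the breaking bond. The carbonyl end has 0.36 e on C8 at the reactant end of the path and 0.38 e on C8 at the transition state. The other end has -0.18 e on C3 at the reactant end of the path and -0.26 e on C3 at the transition state.

Where does this structure lie between reactant and product? The saddle point is central, and along the path the bonds change in one stage.

That brings us to the energies. The setting, unless another is named: free energy (low modes after Grimme, 1 atm), ωB97M-V/def2-TZVP//B3LYP-D3(BJ)/def2-SVP, the gas phase; a barrier is measured from the minimum at the reactant end of the path. How high is the climb? The calculation gives a 26.5 kcal/mol barrier at ωB97M-V/def2-TZVP//B3LYP-D3(BJ)/def2-SVP in the gas phase, in free energy (low modes after Grimme, 1 atm), above the minimum at the reactant end of the path. And where does the step end? The open chain comes out with a reaction energy of 5.6 kcal/mol at ωB97M-V/def2-TZVP//B3LYP-D3(BJ)/def2-SVP in the gas phase, in free energy (low modes after Grimme, 1 atm), between the minima at the two ends of the path.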